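What changes in the step `C[C:6](=O)[C@H:7](C)C[C:1](C)=[CH2:8]>>C[C:6](=O)[CH2:8][C@:1]1(C)C[C@H:7]1C`, and what do its barrier and those of its class say for a next step? C6 is the carbonyl carbon of a ketone: it bears the oxygen and a methyl group, and its remaining bond goes to C7. C7 is a stereocentre next to that carbonyl; it bears one hydrogen, a methyl group and an unlabelled methylene group. That methylene group leads to C1, an alkene carbon that also bears a methyl group. C8 is the other alkene carbon, a terminal methylene end with two hydrogens and no substituent. The step turns this open-chain ketone, whose double bond joins C1 and C8, into the ketone `C[C:6](=O)[CH2:8][C@:1]1(C)C[C@H:7]1C`. Its class: steps of two public data sets, computed anew, in which bonds between the same elements form, break and change their order in the same pattern. Reactant and product are isomers, and every hydrogen stays on its carbon. The changes all lie among the four labelled atoms C1, C6, C7 and C8. C7-C6 breaks: the acetyl group, which is C6 with its oxygen and methyl group, is lost from C7. C6-C8 forms, and the acetyl group now stands on C8. C7-C1 forms as well. C1-C8 drops to a single bond. At the saddle point the reacting atoms form a ring of four atoms. New in the product is a three-membered ring of C1, C7 and the methylene carbon that already linked them. C1 is now a stereocentre, bearing its methyl group and the side chain through C8, and C7 keeps its hydrogen and methyl group. The geometries come from B3LYP-D3(BJ)/def2-SVP; the barriers, electronic energies in the gas phase, count from the minimum at the reactant end of the path. -0.6 kcal/mol: by so much this step's barrier moves from M06-2X/def2-TZVP, 69.1 kcal/mol, to ωB97M-V/def2-TZVP, 68.5 kcal/mol. Among the 256 steps of its class computed alike the median move is +0.8 kcal/mol; between -0.4 kcal/mol and +2.1 kcal/mol lie eight of ten: this step lies under the lower end of that span. In eight of ten or more of these steps the class's median, added to the barrier at M06-2X/def2-TZVP, gave the barrier at ωB97M-V/def2-TZVP to within 1.3 kcal/mol: on a next step of the class computed alike allow for that much. This step's own sum, 69.9 kcal/mol, misses its barrier at ωB97M-V/def2-TZVP by 1.4 kcal/mol: more than the allowance; taken as it is, the barrier at M06-2X/def2-TZVP misses that at ωB97M-V/def2-TZVP by 0.6 kcal/mol; this step is itself among the 256 steps counted.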